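Note to self: read the drawing before anything else. `C[Si](C)(C)[C:4]1=[CH:8][CH2:1][C:6](=O)[O:9][C@@H:5]1C>>C[Si](C)(C)/[C:4](=[CH:5]\C)[CH:8]=[CH2:1].O=[C:6]=[O:9]`. On the left, the trimethylsilyl group sits on C4, a ring carbon joined by its double bond to C8. The methyl group sits on C5, and C5 also carries O9. C6 is the carbonyl carbon, bonded to O9 on one side and to C1 on the other. C1 is a ring methylene between C6 and C8. The ring of the reactant has six atoms. On the right stand a diene, still bearing the silyl group on C4 and the methyl group on C5, and carbon dioxide.

As drawn, from left to right, this step is a retro-hetero-Diels-Alder loss of carbon dioxide from a 3,6-dihydro-2-pyranone to a diene.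

Bookkeeping: C1-C6 breaks and C5-O9 breaks. C1-C8 rises to a double bond, C4-C5 rises to a double bond, and O9-C6 rises to a double bond. C8-C4 drops to a single bond.

From these structures the forecaster reasoned that both bonds would break in one concerted step. It thought the methyl group on C5 would ease the stretching of C5-O9 somewhat. It thought the carbonyl at C6 would be well prepared to leave as carbon dioxide. The forecaster still expected two sigma bonds breaking in one step to be costly. It reasoned that the gain would be only a diene pi bond and the second pi bond of carbon dioxide. The forecaster argued that this gain would roughly repay the two broken bonds. It expected the step to be exothermic on the electronic surface.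

Now the height of the climb. What follows is electronic energy at ωB97M-V/def2-TZVP on geometries from B3LYP-D3(BJ)/def2-SVP in the gas phase wherever nothing else is named, with each barrier counted from the reactant at its lowest located minimum. The calculation gives a barrier of 42.5 kcal/mol in electronic energy above the reactant at its lowest located minimum at ωB97M-V/def2-TZVP//B3LYP-D3(BJ)/def2-SVP in the gas phase. The blind forecast of 38.0 kcal/mol for the barrier in electronic energy above the reactant at its lowest located minimum at ωB97M-V/def2-TZVP//B3LYP-D3(BJ)/def2-SVP in the gas phase was 4.5 kcal/mol too low.

This one saddle point can be quoted in several kinds of energy, and I want them all in one place. First stop on the ladder is a barrier of 39.7 kcal/mol in electronic energy with zero-point energy above the reactant at its lowest located minimum at ωB97M-V/def2-TZVP//B3LYP-D3(BJ)/def2-SVP in the gas phase. Next comes a barrier of 40.1 kcal/mol in enthalpy above the reactant at its lowest located minimum at ωB97M-V/def2-TZVP//B3LYP-D3(BJ)/def2-SVP in the gas phase.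

The free energy of activation is the difference in free energy between the saddle point and the reactant, the quantity that enters the rate constant through an exponential. The first version of it is a barrier of 39.5 kcal/mol in free energy (harmonic, 1 atm) above the reactant at its lowest located minimum at ωB97M-V/def2-TZVP//B3LYP-D3(BJ)/def2-SVP in the gas phase. Switching the standard state brings a barrier of 39.5 kcal/mol in free energy (harmonic, 1 M) above the reactant at its lowest located minimum at ωB97M-V/def2-TZVP//B3LYP-D3(BJ)/def2-SVP in the gas phase. A second treatment of the low modes brings a barrier of 39.4 kcal/mol in free energy (low modes after Grimme, 1 atm) above the reactant at its lowest located minimum at ωB97M-V/def2-TZVP//B3LYP-D3(BJ)/def2-SVP in the gas phase. The final entry on the ladder is a barrier of 39.4 kcal/mol in free energy (low modes after Grimme, 1 M) above the reactant at its lowest located minimum at ωB97M-V/def2-TZVP//B3LYP-D3(BJ)/def2-SVP in the gas phase.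

Last question: where does the step lead? The path has a 4.2 kcal/mol reaction energy in electronic energy between the minima at the two ends of the path at ωB97M-V/def2-TZVP//B3LYP-D3(BJ)/def2-SVP in the gas phase. Its end minima also show a 2.2 kcal/mol reaction energy in electronic energy between the minima at the two ends of the path at B3LYP-D3(BJ)/def2-SVP in the gas phase. The step as drawn has an 8.7 kcal/mol reaction energy in electronic energy between the separate, relaxed molecules of the two sides at ωB97M-V/def2-TZVP//B3LYP-D3(BJ)/def2-SVP in the gas phase. The blind forecast of -7.0 kcal/mol for the reaction energy in electronic energy between the separate, relaxed molecules of the two sides at ωB97M-V/def2-TZVP//B3LYP-D3(BJ)/def2-SVP in the gas phase was 15.7 kcal/mol too low.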